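What has to happen in `[CH3:9][OH:5].C/[N:8]=[CH:1]/c1cccc(OC(F)(F)F)c1>>[CH2:9]=[O:5].C[NH:8][CH2:1]c1cccc(OC(F)(F)F)c1`, and how high is the barrier for it?

Four bonds to hydrogen have to change: H9-C9 and O5-H5 break, H9-C1 and H5-N8 form. Take the two partners in turn. The left one is an alcohol: C9 carries three hydrogens, H9 among them, and O5 carries H5. The right one is an imine: C1 and N8 share a double bond, N8 bears a methyl group, and C1 bears one hydrogen and a benzene ring. That ring has six carbons and carries a trifluoromethoxy group meta to C1. None of the bonds in the ring or in that group changes in this step.

Now trace each hydrogen. H9 leaves C9 and ends on C1. H5 leaves O5 and ends on N8. Both hydrogens pass from the alcohol to the imine in the same step. Count what each atom holds at the end: C9 has two hydrogens, O5 has none, C1 has two and N8 has one.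

C9 and O5 each give up a hydrogen. C9-O5 rises to a double bond. C1 and N8 each take up a hydrogen. C1-N8 drops to a single bond. The alcohol has become formaldehyde, `C=O`, and the imine has become a secondary amine, `C[NH:8][CH2:1]c1cccc(OC(F)(F)F)c1`. C1 keeps its ring and N8 keeps its methyl group. Nothing enters from outside and nothing leaves: the atoms on the left are the atoms on the right. The four bonds to hydrogen and the two bonds between heavy atoms all change over one saddle point.

Each number in a solvent rests on single points at the gas-phase geometries, in electronic energy at B3LYP-D3(BJ)/def2-SVP, and is set against the gas phase; the barrier is counted from the complex of the two partners; up to 0.5 kcal/mol counts as about the same. The calculation gives a barrier of 35.1 kcal/mol in the gas phase for this step. In the conductor-like model acetonitrile lowers the barrier by 0.9 kcal/mol and toluene lowers it by 0.5 kcal/mol: the second counts as about the same as in the gas phase. In SMD acetonitrile lowers the barrier by 1.0 kcal/mol and toluene lowers it by 0.2 kcal/mol: the second counts as about the same as in the gas phase. For each solvent the two continuum models, the conductor-like one and SMD, give barriers within 0.5 kcal/mol of each other. The charges are IAO charges. The named atoms are C9, O5, H5 and H9 of the alcohol and C1 and N8 of the imine: H9-C9 and O5-H5 break, H9-C1 and H5-N8 form, C9-O5 rises to a double bond and C1-N8 drops to a single bond. Signs aside, the named atoms bear 0.23 e less charge at the transition state than at the reactant end of the path. Of every 100 steps computed alike whose named atoms bear over 0.10 e less charge, signs aside, at the transition state, acetonitrile in the conductor-like model lowers the barrier in 31, leaves it about the same in 35 and raises it in 34: this step is one of the 31 with the lower barrier; in SMD acetonitrile lowers this step's barrier.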